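Two bonds have to be made in `Clc1cccc([N:4]=[N+:7]=[N-:9])c1.C[C:5]#[C:6]Br>>C[c:5]1[n:4](-c2cccc(Cl)c2)[n:7][n:9][c:6]1Br`: N4-C5 and N9-C6. As drawn, none has to be broken outright, and every atom of the azide and the alkyne is still there in the product. C5-C6 is a triple bond in the alkyne and a ring bond in the product.

Take the azide `[N-:9]=[N+:7]=[N:4]c1cccc(Cl)c1` from the aryl end. N4 carries the benzene ring, whose chlorine stands meta to the azide chain. N4 is joined to N7, which bears the formal plus charge, and N7 is joined to N9, which bears the formal minus charge. So the chain has two nitrogen ends, and only N4 carries a substituent. The alkyne `C[C:5]#[C:6]Br` is short: a methyl group on C5, a bromine on C6, and the triple bond between them.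

Which end of the azide meets which end of the alkyne? The product `C[c:5]1[c:6](Br)[n:9][n:7][n:4]1-c1cccc(Cl)c1` answers that as drawn. Its core is a five-membered triazole ring. Going around from N4, the ring atoms are N7, N9, C6 and C5, and C5 closes back onto N4. So the methyl-bearing carbon is bonded to the nitrogen with the aryl group, and the bromine-bearing carbon is bonded to the terminal nitrogen N9. Both halogens are still in place in the product, and no ring atom carries a hydrogen. The formal charges of the azide chain are gone from the drawing.

How high is the pass that leads from the azide and the alkyne to this ring?

Energies are electronic, at B3LYP-D3(BJ)/def2-SVP; the barrier is counted from the complex of the two partners; each number in a solvent rests on single points at the gas-phase geometries and is set against the gas phase; 0.5 kcal/mol or less counts as about the same. The calculation gives the step a barrier of 22.8 kcal/mol in the gas phase. In the conductor-like model acetonitrile raises the barrier by 0.2 kcal/mol and toluene raises it by 0.2 kcal/mol: both count as about the same as in the gas phase. C5 keeps its methyl group from one end of the step to the other. In SMD acetonitrile lowers the barrier by 0.9 kcal/mol and toluene lowers it by 1.1 kcal/mol. C6 keeps its bromine in the same way. For toluene SMD leaves the barrier 1.3 kcal/mol below the conductor-like model's, the larger of the two gaps between the models. The chlorine-bearing ring is attached at N4 on both sides of the arrow. By charge is meant the IAO charge. The labelled atoms are N4, N7 and N9, the three nitrogens of the azide chain, and C5 and C6, the two alkyne carbons; the bonds that change at them are N4-C5, N9-C6, N4-N7, N7-N9 and C5-C6. At the transition state the labelled atoms bear 0.29 e less charge, signs aside, than at the reactant end of the path. In every 100 steps computed alike whose labelled atoms bear over 0.10 e less charge, signs aside, at the transition state, acetonitrile in the conductor-like model lowers the barrier in 31, raises it in 33 and leaves it about the same in 36: this step belongs to the 36 with about the same barrier; in SMD acetonitrile lowers this step's barrier.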